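Which of the two orientations in which `C=[N+]=[N-]` can add across the triple bond of `CC#Cc1ccc(C(=O)OC)cc1` has the lower barrier?

Start from the groups as drawn. In `COC(=O)c1ccc([C:4]#[C:7]C)cc1` the triple bond joins C4 and C7. C4 carries the benzene ring, and that ring bears the ester group in the para position. C7 carries a methyl group. In `[CH2:5]=[N+:3]=[N-:2]` the chain runs from the methylene carbon C5 through the central nitrogen N3 to the terminal nitrogen N2. N3 bears the formal positive charge and N2 the formal negative charge. The two ends of this chain, C5 and N2, are the atoms that must bond to the alkyne carbons, and two pairings are possible.

Path 1 is drawn as `[CH2:5]=[N+:3]=[N-:2].COC(=O)c1ccc([C:4]#[C:7]C)cc1>>COC(=O)c1ccc([C:4]2=[C:7](C)[CH2:5][N:3]=[N:2]2)cc1`. Here C5-C7 forms, joining the methylene carbon to the methyl-bearing carbon, and N2-C4 forms, joining the terminal nitrogen to the aryl-bearing carbon. Path 2 is drawn as `[CH2:5]=[N+:3]=[N-:2].COC(=O)c1ccc([C:4]#[C:7]C)cc1>>COC(=O)c1ccc([C:4]2=[C:7](C)[N:2]=[N:3][CH2:5]2)cc1`. Here the pairing is crossed: C5-C4 forms at the aryl-bearing carbon and N2-C7 forms at the methyl-bearing carbon. Two bonds form on each path, and each product holds a five-membered ring. On both paths C5-N3 drops to a single bond and C4-C7 drops to a double bond. The two products, `COC(=O)c1ccc(C2=C(C)CN=N2)cc1` and `COC(=O)c1ccc(C2=C(C)N=NC2)cc1`, are isomers: in the first the aryl-bearing ring carbon stands next to nitrogen, and in the second it stands next to the ring methylene.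

The forecaster reasoned that C5 would be the nucleophilic end of the dipole and that the outcome would depend on which alkyne carbon was the better electrophile. The forecaster argued that the ring with its ester group would draw density out of the triple bond and leave the larger acceptor coefficient on C7. It reasoned that a methyl group would do little to counter this. The forecaster expected that C5 would bond to C7 and that N2 would close onto C4. The forecaster thought that path 2 would force C5 onto C4 with a poorer orbital match. The forecaster expected that path 1 would have the lower barrier.

Unless the sentence names something else, read every energy as electronic energy at ωB97M-V/def2-TZVP on geometries from B3LYP-D3(BJ)/def2-SVP in the gas phase and every barrier as measured from the separated molecules. The blind forecast that path 1 would have the lower barrier does not hold: the barrier in electronic energy above the separated molecules at ωB97M-V/def2-TZVP//B3LYP-D3(BJ)/def2-SVP in the gas phase on path 1, 18.6 kcal/mol, and that on path 2, 18.5 kcal/mol, are about the same.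

Next come the transition states. On both paths the reacting atoms form a ring of five atoms at the transition state. How far have the new bonds come? Bond orders are Wiberg bond orders in the IAO basis, at B3LYP-D3(BJ)/def2-SVP. Path 1 shows 2.16 Å for C5-C7 and 2.50 Å for N2-C4 at the transition state of path 1. In the calculation, C5-C7 stands at 34% of its change in bond order, and N2-C4 stands at 17% of its change in bond order. C5-C7 is further along than N2-C4 at the transition state of path 1.

With C5 now on C4 and N2 on C7, path 2 has 2.25 Å for C5-C4 and 2.28 Å for N2-C7 at the transition state of path 2. For these two bonds, C5-C4 stands at 29% of its change in bond order, and N2-C7 stands at 24% of its change in bond order. As for the place of these saddle points along the path, the transition state is early in both paths.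

Now the two barriers side by side: the barrier in electronic energy above the separated molecules at ωB97M-V/def2-TZVP//B3LYP-D3(BJ)/def2-SVP in the gas phase of path 2 and that of path 1 lie 0.1 kcal/mol apart, which counts as about the same. As to the fork itself, path 2 and path 1 lie too close to name a winner.

What of the two products? The reaction energy in electronic energy between the separate, relaxed molecules of the two sides at ωB97M-V/def2-TZVP//B3LYP-D3(BJ)/def2-SVP in the gas phase on path 1, -55.1 kcal/mol, and that on path 2, -55.5 kcal/mol, are about the same.

Last comes the level used for the geometries, where the barrier in electronic energy above the separated molecules at B3LYP-D3(BJ)/def2-SVP in the gas phase on path 1, 14.8 kcal/mol, and that on path 2, 15.7 kcal/mol, are about the same.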